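I begin with what the forecaster saw: the structures, and the bonds that change. It saw no number from any calculation. The step as drawn is `c1ccc2C(=C(C(=O)N[c:3]3[cH:7][cH:6]ccc3C(=O)O)N(C)S(=O)(c2c1)=O)O.[CH3:9]>>[C@@H:7]1([C:3](NC(=O)C2=C(O)c3ccccc3S(N2C)(=O)=O)C(=CC=[CH:6]1)C(=O)O)[CH3:9]`.

As drawn, the step is an attack of a small carbon radical at a ring carbon of a six-membered aromatic ring.

I read the drawing. C9 is the carbon of the methyl radical. C7 is a ring carbon with one hydrogen, bonded to C3 and C6. C3 carries the amide nitrogen. Next to C3 stands the ring carbon with the carboxylic acid group. The new bond is C7-C9. In the product C7 has four single bonds, and the unpaired electron is drawn on C3. C3-C7 and C7-C6 are bonds of the aromatic ring in the reactant, and each becomes single in the product. I commit to that reading.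

Now the reasoning without numbers. The forecaster reasoned that the addition should release energy overall, since a new carbon-carbon sigma bond forms. It argued that the ring would have to begin giving up its aromatic stabilisation before the new bond paid much. A real barrier should remain for that reason. The forecaster judged polar effects small, because the methyl radical should be nearly neutral in polarity. The forecaster reasoned from simple addition to an unsubstituted benzene ring as its yardstick. It reasoned that spin placed on C3 should gain from the lone pair of the amide nitrogen. It thought dispersion attraction from the large substrate should also ease the transition state. The forecaster concluded that the barrier should sit slightly under the yardstick. It expected an exothermic radical addition to have an early transition state, with the forming C7-C9 bond long.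

I turn to the energy. Energies are gas-phase electronic energy, measured from the separated molecules. Both geometries and energies were produced by OrbMol v2, which is a neural network potential. For this addition the computation returns an 8.4 kcal/mol barrier. The blind forecast of 7.0 kcal/mol for the barrier came out 1.4 kcal/mol too low. Across the whole step I write down a reaction energy of -16.8 kcal/mol, between the separated, relaxed molecules of the two sides. The path was followed from one starting conformer.

The ring bonds come next. I note a C3-C7 length of 1.39 Å at the path's reactant end and C7-C6 at 1.39 Å at the reactant end. Then comes C3-C7 at 1.41 Å in the transition state, with a C7-C6 length of 1.41 Å in the transition structure. Then comes C3-C7 at 1.50 Å at the product end of the path, with C7-C6 at 1.50 Å in the path's last minimum.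

I turn to the new bond. The optimised structure shows C7-C9 of length 1.54 Å at the path's end. The computed geometry also gives C7-C9 measuring 2.18 Å at the saddle. The forecast of 2.27 Å for C7-C9 was 0.09 Å too long. The potential aims to copy ωB97M-V in def2-TZVPD. A shift fitted to DFT on related steps raised the energy of the separated reactants by four tenths of a kcal/mol.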